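Which bonds change in the step `C[CH2:7][C:2](C)(C[C:1](O)=[O:9])[OH:8]>>C[CH2:7][C:1](O)(C[C:2](C)=[O:8])[OH:9]`, and what correction and margin belong to its barrier? On the left, C2 is a tertiary alcohol carbon: it bears the hydroxyl group O8-H8, a methyl group and the ethyl group whose methylene is C7, and one further methylene links it to C1, the carbon of a carboxylic acid group with its hydroxyl group and the carbonyl oxygen O9. A carbon-carbon bond forms, a hydrogen-oxygen bond forms, a carbon-carbon bond breaks, a hydrogen-oxygen bond breaks, a carbon-oxygen single bond becomes a double bond and a carbon-oxygen double bond becomes a single bond: this pattern the step shares with the other members of its class, steps that start from one molecule, all from two public data sets, all recomputed at one level. The class takes in which changing bonds share an atom and leaves out all else in a structure; in size the members go up to 10 non-hydrogen atoms. The reactant is a beta-hydroxy acid, and it holds all six reacting atoms: C7, C2, O8, H8, O9 and C1. At the saddle point these six form a ring. The C2-C7 bond breaks and the C7-C1 bond forms. The O8-H8 bond breaks and the O9-H8 bond forms. The C2-O8 bond rises to a double bond, and the C1-O9 bond drops to a single bond. The product is a ketone at C2, where O8 is now the carbonyl oxygen beside the methyl group, and a geminal diol at C1, which now bears two hydroxyl groups and the ethyl group. The two barriers are taken from the minimum at the reactant end of the path; one level serves throughout, B3LYP-D3(BJ)/def2-SVP in the gas phase, for geometries and harmonic frequencies too; in this class one molecule passes through the saddle point. The energy that vibrations keep at absolute zero, the zero-point energy, differs between starting point and saddle point: that difference is added to the electronic barrier. -4.5 kcal/mol: that is the correction of this step, whose barrier is 71.3 kcal/mol in electronic energy and 66.8 kcal/mol with zero-point energy. The class is counted over 162 steps: their median correction is -3.3 kcal/mol, and four in five of them fall between -4.6 kcal/mol and -2.2 kcal/mol; the step told here lies inside that range. On a further step of the class take 3.3 kcal/mol off the electronic barrier and keep a margin of 1.3 kcal/mol: that held in at least four of five counted steps. Checked on this step itself: 68.0 kcal/mol from the rule, 66.8 kcal/mol from the calculation, a distance of 1.2 kcal/mol, inside the margin. B3LYP-D3(BJ)/def2-SVP puts this step's electronic barrier too low: on the same geometries ωB97M-V/def2-TZVP gives 78.3 kcal/mol.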